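`COc1cccc([CH2:1][CH2:8][S@+:3](C)[CH2-:4])c1`

The sulfonium centre S3 of the reactant `COc1cccc([CH2:1][CH2:8][S@+:3](C)[CH2-:4])c1` carries three groups: a methyl group, the methylene carbon C4 and the methylene carbon C8. S3 has a formal positive charge and C4 a formal negative charge. C8 is joined to C1, a further methylene carbon, which stands on a benzene ring with a methoxy group meta to it. H1 is one of the two hydrogens on C1. The reaction as drawn is `COc1cccc([CH2:1][CH2:8][S@+:3](C)[CH2-:4])c1>>C[S:3][CH3:4].COc1cccc([CH:1]=[CH2:8])c1`. As drawn, from left to right, this step is an alpha',beta elimination of a free sulfonium ylide over five centres, the ylide carbon taking the beta hydrogen, giving an alkene and a sulfide. The reacting atoms are linked as a chain in the reactant: C4 to S3, S3 to C8, C8 to C1 and C1 to H1. H1-C4 forms at the carbon with the formal negative charge. H1-C1 breaks at the ring-bearing carbon. C8-S3 breaks at the sulfonium centre. C1-C8 rises to a double bond. In the alkene `[CH2:8]=[CH:1]c1cccc(OC)c1`, C1 bears the ring and one hydrogen, and C8 bears two hydrogens. In the sulfide `C[S:3][CH3:4]`, S3 is formally neutral and bears two methyl groups, one of them C4 with the former H1 as its new hydrogen. One level throughout, B3LYP-D3(BJ)/def2-SVP, gas phase, geometries and harmonic frequencies included; in this class one molecule passes through the saddle point; each barrier is taken from the reactant at its lowest located minimum. To the electronic barrier is added the change in zero-point energy, the energy that a molecule's vibrations keep even at absolute zero. With zero-point energy the barrier of this step reads 7.1 kcal/mol, in electronic energy 9.5 kcal/mol: they differ by the correction, -2.4 kcal/mol. The corrections of 62 counted steps of the class have a median of -2.2 kcal/mol; four fifths lie from -2.4 kcal/mol to -1.9 kcal/mol; the step told here lies at the lower end of that range. The class's lesson for a further step: electronic barrier less 2.2 kcal/mol for the barrier with zero-point energy; a margin of 0.3 kcal/mol covered at least four in five counted steps. On this step the rule predicts 7.3 kcal/mol, the calculation finds 7.1 kcal/mol, 0.2 kcal/mol away, inside the margin. On the same geometries the more reliable ωB97M-V/def2-TZVP gives this step an electronic barrier of 16.8 kcal/mol.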